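`O=[S@@:8](c1ccccn1)[O:7][CH2:2][CH:3]=[CH2:1]`

S8 carries three groups as drawn: a pyridine ring, joined through the carbon next to the ring nitrogen; a doubly bonded oxygen; and O7, the singly bonded oxygen. O7 in turn sits on the methylene carbon C2, and C2 is joined to C3, which is doubly bonded to the terminal carbon C1. The reaction as drawn is `O=[S@@:8](c1ccccn1)[O:7][CH2:2][CH:3]=[CH2:1]>>O=[S@:8](c1ccccn1)([CH2:1][CH:3]=[CH2:2])=[O:7]`.

The step drawn here, read from left to right, is a [2,3] rearrangement of an allyl sulfinate to an allyl sulfone.

Which bonds have to change? C1-S8 forms and C2-O7 breaks. In the drawing, C1-C3 drops to a single bond, C3-C2 rises to a double bond, and O7-S8 rises to a double bond. The sulfur thus ends up on the terminal carbon of the chain, the one that was doubly bonded.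

What does the point of highest energy between the two structures look like? At the transition state, C1, C3, C2, O7 and S8 form a ring of five atoms. The optimised saddle point, with a single imaginary frequency of 340i cm-1, has 2.54 Å for C1-S8 and 2.04 Å for C2-O7 at the transition state. The two ends of the path give the yardstick: C2-O7 measuring 1.43 Å at the reactant end of the path, and C1-S8 measuring 1.83 Å at the product end of the path.

How far has each bond come at that point? For this question, by bond order is meant the Wiberg bond order in the IAO basis, by charge the IAO charge, at B3LYP-D3(BJ)/def2-SVP. C1-S8 has made 30% of its change in bond order at the transition state, and C2-O7 has made 61% of its change in bond order. On average the two forming and breaking bonds stand at 45% of their change in bond order, and this is a central transition state.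

What of the chain between the two reacting ends? Its two links show a bond order of 1.42 for C3-C2 at the transition state and a bond order of 1.51 for C1-C3.

Does the path pass through an intermediate, and which of the two bonds moves sooner? The path runs in one stage, and along the path C2-O7 changes before C1-S8.

What becomes of the charge on the oxygen as it parts from C2? The calculation has a charge of -0.56 e on O7 at the reactant end of the path, beside a charge of -0.73 e on O7 at the transition state.

How high is the climb to this saddle point? The level here is ωB97X-D/def2-SVP//B3LYP-D3(BJ)/def2-SVP in the gas phase and the kind of energy electronic energy, save where another is named; a barrier is measured from the reactant at its lowest located minimum. The calculation finds for this step a barrier above the reactant at its lowest located minimum, in electronic energy at ωB97X-D/def2-SVP//B3LYP-D3(BJ)/def2-SVP in the gas phase that comes to 39.1 kcal/mol.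

And where does the step end? The computed result is a reaction energy between the reactant and the product, each at its lowest located minimum, in electronic energy at ωB97X-D/def2-SVP//B3LYP-D3(BJ)/def2-SVP in the gas phase that comes to -1.3 kcal/mol. Oxidised sulfur needs a larger basis than def2-SVP. With the geometries unchanged, a better level, ωB97M-V/def2-TZVP, gives this step a barrier of 34.3 kcal/mol and a reaction energy of -12.8 kcal/mol.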